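Bonds to make and break in `C[CH2:5][OH:8].COC[C:6](c1ccco1)=[O:1]>>C[CH:5]=[O:8].COC[C@@H:6](c1ccco1)[OH:1]`: H5-C6 and H8-O1 form, H5-C5 and O8-H8 break. C5-O8 rises to a double bond and C6-O1 drops to a single bond. So H5 travels from C5 to C6, and H8 travels from O8 to O1. C5 carries a methyl group and ends up in the aldehyde `CC=O`. C6 carries the furan ring and the methoxymethyl group, and it keeps both in the alcohol `COC[C@H](O)c1ccco1`.

As drawn, from left to right, this step is an uncatalysed transfer of two hydrogens from an alcohol to a carbonyl group.

What I want to pin down for later is what "the barrier" of this step means. How high is its saddle point? In which kind of energy do I quote it? From which zero do I count it?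

Unless something else is named, an energy here is an electronic energy at ωB97M-V/def2-TZVP on geometries from B3LYP-D3(BJ)/def2-SVP in the gas phase and a barrier is counted from the separated molecules. The step carries a 29.6 kcal/mol barrier at ωB97M-V/def2-TZVP//B3LYP-D3(BJ)/def2-SVP in the gas phase, in electronic energy, above the separated molecules.

Now the kinds of energy, one rung at a time. Zero-point energy is the vibrational energy that every molecule keeps even at absolute zero. Including it, the step has a 25.9 kcal/mol barrier at ωB97M-V/def2-TZVP//B3LYP-D3(BJ)/def2-SVP in the gas phase, in electronic energy with zero-point energy, above the separated molecules. Enthalpy is the next rung, and here the step shows a 25.4 kcal/mol barrier at ωB97M-V/def2-TZVP//B3LYP-D3(BJ)/def2-SVP in the gas phase, in enthalpy, above the separated molecules. Free energy comes after that, with a 37.6 kcal/mol barrier at ωB97M-V/def2-TZVP//B3LYP-D3(BJ)/def2-SVP in the gas phase, in free energy (harmonic, 1 atm), above the separated molecules. The treatment of low modes is the next thing to vary, and the calculation has a 38.7 kcal/mol barrier at ωB97M-V/def2-TZVP//B3LYP-D3(BJ)/def2-SVP in the gas phase, in free energy (low modes after Grimme, 1 atm), above the separated molecules. The standard state comes last, with a 35.7 kcal/mol barrier at ωB97M-V/def2-TZVP//B3LYP-D3(BJ)/def2-SVP in the gas phase, in free energy (harmonic, 1 M), above the separated molecules. The low-mode version of that is a 36.8 kcal/mol barrier at ωB97M-V/def2-TZVP//B3LYP-D3(BJ)/def2-SVP in the gas phase, in free energy (low modes after Grimme, 1 M), above the separated molecules.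

Now the other question: where does the count begin? Everything so far starts from the two separated molecules. The two partners also form a complex, a minimum at the reactant end of the path. Counted from it, the step has a 36.5 kcal/mol barrier at ωB97M-V/def2-TZVP//B3LYP-D3(BJ)/def2-SVP in the gas phase, in electronic energy, above the complex of the two partners. In free energy, the same complex as zero gives a 33.6 kcal/mol barrier at ωB97M-V/def2-TZVP//B3LYP-D3(BJ)/def2-SVP in the gas phase, in free energy (harmonic, 1 atm), above the complex of the two partners. For the distance between the two zeros, counted from the complex of the two partners the barrier in electronic energy at B3LYP-D3(BJ)/def2-SVP in the gas phase is 11.7 kcal/mol higher than counted from the separated molecules. One caution: in a basis of this size each partner borrows the other's basis functions once the two are close, which lowers the complex and the transition state by a few kcal/mol against the separated molecules (basis-set superposition).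

Where does the step lead? The step ends with a 4.6 kcal/mol reaction energy at ωB97M-V/def2-TZVP//B3LYP-D3(BJ)/def2-SVP in the gas phase, in electronic energy, between the minima at the two ends of the path. The path also has an 8.5 kcal/mol reaction energy at B3LYP-D3(BJ)/def2-SVP in the gas phase, in electronic energy, between the minima at the two ends of the path.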